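`N#CC[N:4]=[N+:2]=[N-:6].C1CC([CH:7]=[CH2:9])C1`

The bonds to be made are N4-C9 and N6-C7, and the bonds to be reduced to single bonds are N4-N2 and C9-C7, in the reaction as drawn: `N#CC[N:4]=[N+:2]=[N-:6].C1CC([CH:7]=[CH2:9])C1>>N#CC[N:4]1[N:2]=[N:6][C@H:7](C2CCC2)[CH2:9]1`. As drawn, from left to right, this step is a 1,3-dipolar cycloaddition of an azide to an alkene. The azide is a chain of three nitrogen atoms. N4 is its substituted end, and it carries a methylene group that bears the cyano group. N2 is the middle nitrogen, with a formal positive charge, and N6 is the open end, with a formal negative charge. The alkene has two different carbon atoms: C9 is a methylene end with two hydrogens, while C7 bears one hydrogen and a cyclobutane ring of four carbon atoms. The cyclobutane ring and the cyano group stand outside the reacting atoms and appear unchanged in the product. The azide's two ends meet the alkene's two carbon atoms in one particular pairing: the substituted end N4 bonds to the methylene end C9, and the open end N6 bonds to the ring-bearing carbon C7. N4-C9 forms and N6-C7 forms in the same step, and at the saddle point N4, N2, N6, C7 and C9 form a ring of five atoms. The product is a neutral five-membered ring with a nitrogen-nitrogen double bond between N2 and N6; N4 now bears the cyanomethyl group, and C7 is a stereocentre that bears the cyclobutane ring, drawn with one defined configuration. Geometries from B3LYP-D3(BJ)/def2-SVP; on them electronic energies in the gas phase, barriers from the separated molecules. At B3LYP-D3(BJ)/def2-SVP this step's barrier is 11.3 kcal/mol, at ωB97M-V/def2-TZVP 17.3 kcal/mol: a move by +6.0 kcal/mol. Over 443 steps of the class, computed alike, that change has a median of +6.3 kcal/mol; its middle eight tenths run from +5.4 kcal/mol to +7.2 kcal/mol: this step lies inside that span. In eight of ten or more of these steps the class's median, added to the barrier at B3LYP-D3(BJ)/def2-SVP, gave the barrier at ωB97M-V/def2-TZVP to within 0.9 kcal/mol: on a next step of the class computed alike allow for that much. This step's own sum, 17.6 kcal/mol, misses its barrier at ωB97M-V/def2-TZVP by 0.3 kcal/mol: within the allowance.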